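The question: which bonds change in the step `C[Se@@:8](=[O:2])[C:6](C)(C)[CH2:5]C(F)F>>C[Se:8][OH:2].C[C:6](C)=[CH:5]C(F)F`, and what barrier belongs to its saddle point? H5-O2 has to be made, while H5-C5 and C6-Se8 have to be broken. As drawn, from left to right, this step is a selenoxide syn elimination.

The reactant `C[Se@@:8](=[O:2])[C:6](C)(C)[CH2:5]C(F)F` is a single molecule. Its selenium atom Se8 carries a methyl group, the doubly bonded oxygen O2 and the carbon C6, and the drawing fixes the configuration at selenium. C6 is a fully substituted carbon: besides Se8, it bears two methyl groups and C5. C5 is a methylene carbon that bears H5, a second hydrogen and a difluoromethyl group. The atoms O2, Se8, C6, C5 and H5 are joined in one chain, with O2 and H5 at its two ends.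

Two molecules result. One is `C[Se:8][OH:2]`, in which O2 now bears the former H5 and has a single bond to Se8. The other is the alkene `C[C:6](C)=[CH:5]C(F)F`, in which C5-C6 rises to a double bond and C5 bears one hydrogen.

Measured from the reactant at its lowest located minimum, the two barriers share one level, B3LYP-D3(BJ)/def2-SVP in the gas phase, which also gave geometries and harmonic frequencies; in this class one molecule passes through the saddle point. The zero-point energy is the vibrational energy left at absolute zero; the saddle point's share less the starting point's is added to the electronic barrier. This step's barrier goes from 13.6 kcal/mol in electronic energy to 10.3 kcal/mol with zero-point energy: by -3.3 kcal/mol. 158 of this class's steps give a median correction of -3.6 kcal/mol; their middle four fifths span -3.9 kcal/mol to -3.1 kcal/mol; the step told here lies inside that range. To estimate a further step of this class, take 3.6 kcal/mol off its electronic barrier and expect to be within 0.5 kcal/mol, as for at least four in five counted steps. Here: 13.6 kcal/mol less 3.6 kcal/mol leaves 10.0 kcal/mol, against 10.3 kcal/mol computed: 0.3 kcal/mol apart, inside the margin. On the same geometries the more reliable ωB97M-V/def2-TZVP gives this step an electronic barrier of 21.7 kcal/mol.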